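Question: how does the five-membered ring of `CO[C:4]1(OC)[CH2:8][O:9][O:5][O:2]1` come apart into `C=[O+][O-]` and `COC(=O)OC`, how high is the barrier, and what does the transition state look like?

The forecaster thought at once of a ring that splits into two fragments in a single event. The drawn structures say which bonds are involved. The ring holds C4, O2, O5, O9 and C8. C4 carries the two methoxy groups, and C8 is a methylene carbon. C8-C4 breaks and O5-O2 breaks, while C8-O9 and O2-C4 become double bonds. C8, O9 and O5 leave as one fragment, while C4 and O2 stay with the two methoxy groups in the other.

The forecaster reasoned that the oxygen-oxygen bond should be the weakest bond of the ring. It expected this bond to be stretched a good way at the saddle point, and it expected the carbon-carbon bond to be elongated by a smaller amount. The forecaster argued that the lone pairs of the methoxy oxygens would support the positive character growing at C4 and the carbon-oxygen double bond emerging there. The forecaster judged that the fragment with the two methoxy groups would be a very stable carbonyl compound, so that the step should release energy. The forecaster concluded that the transition state would lie early on the path. It also expected the barrier to sit below that of the unsubstituted parent ring.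

Now to what the calculation gives, starting with geometry. The starting ring has C8-C4 at 1.56 Å at the reactant end of the path and O5-O2 at 1.44 Å. The optimised saddle point shows C8-C4 at 1.70 Å at the transition state. On this carbon-carbon distance, the forecast of 1.95 Å for C8-C4 was 0.25 Å too long. The other breaking bond appears in the same structure as O5-O2 at 1.94 Å. The forecast of 2.25 Å for O5-O2 was 0.31 Å too long.

The next question is how far each bond has changed in electronic terms. A word on definitions comes here: the bond orders are of Wiberg's kind, in the IAO basis and the charges are IAO charges, at B3LYP-D3(BJ)/def2-SVP. The saddle point has a bond order of 0.69 for C8-C4 at the transition state and a bond order of 0.46 for O5-O2. Two of the bonds that stay within the fragments are also worth a look, and the analysis finds a bond order of 1.07 for C8-O9 and a bond order of 1.26 for O2-C4. Expressed as progress, C8-C4 stands at 24% of its change in bond order, and O5-O2 stands at 52% of its change in bond order. As for the sequence along the whole path, along the path C8-C4 lags behind O5-O2, and the path has a single stage. The charges on the two oxygen atoms that part can be followed as well. O2 begins as O2 with a charge of -0.24 e at the reactant end of the path and is found as O2 with a charge of -0.37 e at the transition state. Its former partner begins as O5 with a charge of -0.05 e at the reactant end of the path and is found as O5 with a charge of -0.13 e at the transition state.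

Where on the path does the saddle point stand? The averaged measure answers this: on average the two breaking bonds stand at 38% of their change in bond order. Regarding the position, the blind forecast that the transition state would be early holds: the transition state is early.

The energies come at the end. The convention is this: barriers are counted from the minimum at the reactant end of the path; unless something else is named they are given in electronic energy, in the gas phase, at ωB97M-V/def2-TZVP//B3LYP-D3(BJ)/def2-SVP. The two ends of the path are separated by a -26.9 kcal/mol reaction energy in electronic energy between the minima at the two ends of the path at ωB97M-V/def2-TZVP//B3LYP-D3(BJ)/def2-SVP in the gas phase. The climb to the saddle point is a barrier in electronic energy above the minimum at the reactant end of the path at ωB97M-V/def2-TZVP//B3LYP-D3(BJ)/def2-SVP in the gas phase that comes to 22.6 kcal/mol. Concerning this height, the blind forecast of 13.0 kcal/mol for the barrier in electronic energy above the minimum at the reactant end of the path at ωB97M-V/def2-TZVP//B3LYP-D3(BJ)/def2-SVP in the gas phase was 9.6 kcal/mol too low. ωB97M-V/def2-TZVP puts the barriers of this class too high, and here B3LYP-D3(BJ)/def2-SVP happens to be the better guide: in the gas phase it gives this step an electronic barrier of 12.5 kcal/mol above the minimum at the reactant end of the path.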